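Question: how does `[H]/N=C(\C#C)C(C)C(N)=O` break apart into `C#C/C(N)=C\C` and `N=C=O`, where on the path does the transition state lie, and in what sequence do the bonds change?

The labelled reaction is `[H]/[N:7]=[C:2](\C#C)[CH:5](C)[C:1](=O)[NH2:8]>>C#C/[C:2]([NH2:7])=[CH:5]\C.O=[C:1]=[NH:8]`. In the reactant the imine carbon C2 bears an ethynyl group and is doubly bonded to N7, which carries one hydrogen. C2 is joined to the saturated carbon C5, and C5 carries a methyl group, one hydrogen and the carbonyl carbon C1 of a primary amide. C1 is bonded to an oxygen and to N8, and H8 is one of the hydrogens on N8. Counting H8, N8, C1, C5, C2 and N7 gives six atoms, so the reacting atoms can close a ring of six. The drawn structures demand these changes: N7-H8 forms, N8-H8 breaks and C5-C1 breaks. C5-C2 rises to a double bond, C2-N7 drops to a single bond, and C1-N8 rises to a double bond in the small fragment that leaves.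

From the structures alone, the forecaster reasoned that nothing charged or radical is involved and that all electrons move in one closed loop, so a single transition state and a path in one stage were expected. The forecaster thought that the ethynyl group would help the new double bond and that N7 would take up a proton readily. The forecaster argued that cleaving a carbon-carbon single bond and an amide N-H bond in a neutral thermal process should nevertheless cost a lot, and the barrier was guessed on those grounds. The forecaster assumed that proton motion is cheap and that the lone pair on N7 would pull H8 across, so N8-H8 should change before C5-C1. The forecaster pictured a transition state with the hydrogen partly moved and the carbon-carbon bond moderately stretched, and expected its position to be central.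

Two conventions are needed for the walk along the path. On energies, what follows is electronic energy at B3LYP-D3(BJ)/def2-SVP in the gas phase wherever nothing else is named, with each barrier counted from the minimum at the reactant end of the path. On bonding, by bond order is meant the Wiberg bond order in the IAO basis, by charge the IAO charge.

The place to look at the reactant end is H8 between its two nitrogens, and the carbon-carbon bond next to the carbonyl group: 1% into the stretch of the path in which the bonds change, the electronic energy at B3LYP-D3(BJ)/def2-SVP in the gas phase stands at 3.2 kcal/mol above the minimum at the reactant end of the path; N7-H8 is 1.74 Å long (bond order 0.11), N8-H8 is 1.03 Å long (0.79), C5-C1 is 1.58 Å long (0.89).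

How high is the top of the path? The calculation gives a barrier in electronic energy above the minimum at the reactant end of the path at B3LYP-D3(BJ)/def2-SVP in the gas phase that comes to 31.2 kcal/mol. Beside it, on the same geometries, the calculation gives a barrier in electronic energy above the minimum at the reactant end of the path at ωB97M-V/def2-TZVP//B3LYP-D3(BJ)/def2-SVP in the gas phase that comes to 36.3 kcal/mol. On the height: the blind forecast of 40.0 kcal/mol for the barrier in electronic energy above the minimum at the reactant end of the path at B3LYP-D3(BJ)/def2-SVP in the gas phase lies 8.8 kcal/mol over the calculated value.

Where does the top lie? In the calculation, the transition state comes at 51% of the stretch of the path in which the bonds change. On the position: the blind forecast that the transition state would be central does not hold: judged by how far the bond changes have come, the transition state is late.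

Next comes the sequence. For the two bonds to H8, the calculation finds that along the path N8-H8 and N7-H8 change together. For the hydrogen transfer set against the carbon-carbon cleavage: the blind forecast that N8-H8 would change before C5-C1 along the path holds: along the path C5-C1 lags behind N8-H8. On the shape of the path: the forecast that the path would run in one stage holds: the path runs in one stage.

What remains is the product end, where the same three distances tell where H8 sits and how the two fragments stand to each other: 99% into the stretch of the path in which the bonds change, the electronic energy at B3LYP-D3(BJ)/def2-SVP in the gas phase stands at 23.8 kcal/mol above the minimum at the reactant end of the path; N7-H8 is 1.02 Å long (bond order 0.86), N8-H8 is 2.01 Å long (0.05), C5-C1 is 2.49 Å long (0.08).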